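Let us start with the bonds, and keep the drawing in front of us: `CC/[C:2]([N:5]=[N+:8]=[N-:4])=[N:1]\C>>CC[c:2]1[n:5][n:8][n:4][n:1]1C`. N1-N4 is the one new bond, and it joins N4, the end of the nitrogen chain, to N1, the nitrogen that carries the methyl group. In the same step C2-N5 goes up in bond order, while N1-C2 and N8-N4 go down. Every old connection stays in place. The product on the right is a five-membered ring of four nitrogens and one carbon, with the ethyl group on carbon and the methyl group on nitrogen.

The step drawn here, read from left to right, is an azide-tetrazole ring closure.

So what stands between the two ends of this drawing? How high is the saddle point, and when we say "the barrier", which number do we mean? We need a convention on the board. Energies are given in electronic energy at ωB97M-V/def2-TZVP//B3LYP-D3(BJ)/def2-SVP in the gas phase, unless something else is named, and a barrier is counted from the reactant at its lowest located minimum.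

On that footing, the calculation gives a barrier in electronic energy above the reactant at its lowest located minimum at ωB97M-V/def2-TZVP//B3LYP-D3(BJ)/def2-SVP in the gas phase that comes to 13.8 kcal/mol. Now we walk through the other kinds of energy, one at a time, and keep the same saddle point in view. With zero-point energy included, we stand at a barrier in electronic energy with zero-point energy above the reactant at its lowest located minimum at ωB97M-V/def2-TZVP//B3LYP-D3(BJ)/def2-SVP in the gas phase that comes to 13.3 kcal/mol. Written as a shift, going from electronic energy to electronic energy with zero-point energy at B3LYP-D3(BJ)/def2-SVP in the gas phase moves the barrier, counted from the reactant at its lowest located minimum, by 0.5 kcal/mol, which counts as about the same.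

Enthalpy is the next stop. The enthalpy of activation is the difference in enthalpy between the transition state and the reactant it starts from. For our molecule we write down a barrier in enthalpy above the reactant at its lowest located minimum at ωB97M-V/def2-TZVP//B3LYP-D3(BJ)/def2-SVP in the gas phase that comes to 12.8 kcal/mol. As a shift, going from electronic energy to enthalpy at B3LYP-D3(BJ)/def2-SVP in the gas phase moves the barrier, counted from the reactant at its lowest located minimum, by 1.0 kcal/mol, which counts as about the same.

Free energy comes next, and there we find a barrier in free energy (harmonic, 1 atm) above the reactant at its lowest located minimum at ωB97M-V/def2-TZVP//B3LYP-D3(BJ)/def2-SVP in the gas phase that comes to 13.8 kcal/mol. As a shift, going from electronic energy to free energy (harmonic, 1 atm) at B3LYP-D3(BJ)/def2-SVP in the gas phase moves the barrier, counted from the reactant at its lowest located minimum, by 0.0 kcal/mol, which counts as about the same. Let us treat the low modes differently, and the entry on the board becomes a barrier in free energy (low modes after Grimme, 1 atm) above the reactant at its lowest located minimum at ωB97M-V/def2-TZVP//B3LYP-D3(BJ)/def2-SVP in the gas phase that comes to 13.8 kcal/mol. The standard state is the remaining choice, and with the harmonic modes we note a barrier in free energy (harmonic, 1 M) above the reactant at its lowest located minimum at ωB97M-V/def2-TZVP//B3LYP-D3(BJ)/def2-SVP in the gas phase that comes to 13.8 kcal/mol. With both choices made, the calculation arrives at a barrier in free energy (low modes after Grimme, 1 M) above the reactant at its lowest located minimum at ωB97M-V/def2-TZVP//B3LYP-D3(BJ)/def2-SVP in the gas phase that comes to 13.8 kcal/mol.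

From where do we count? One molecule stands on the left, so there is no complex of two partners to consider. The path does have a minimum at its reactant end, and that is a starting point of its own. From it, we write a barrier in electronic energy above the minimum at the reactant end of the path at ωB97M-V/def2-TZVP//B3LYP-D3(BJ)/def2-SVP in the gas phase that comes to 13.8 kcal/mol.

Where does the step lead? The step has a reaction energy of -22.9 kcal/mol in electronic energy between the minima at the two ends of the path at ωB97M-V/def2-TZVP//B3LYP-D3(BJ)/def2-SVP in the gas phase. It also has a reaction energy of -16.7 kcal/mol in electronic energy between the minima at the two ends of the path at B3LYP-D3(BJ)/def2-SVP in the gas phase.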